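Two small molecules face each other, a difluoro-substituted alcohol and an aldehyde that carries an ether group: `FC(F)[CH2:9][OH:5].CCOC[CH:1]=[O:6]>>FC(F)[CH:9]=[O:5].CCOC[CH2:1][OH:6]`. In the alcohol, C9 carries the hydroxyl oxygen O5 and stands next to a carbon bearing two fluorines. In the aldehyde, C1 is double-bonded to O6 and stands next to a methylene group bound to an ethoxy group. As drawn, H9-C1 and H5-O6 form, H9-C9 and O5-H5 break, C9-O5 rises to a double bond and C1-O6 drops to a single bond.

As drawn, from left to right, this step is an uncatalysed transfer of two hydrogens from an alcohol to a carbonyl group.

The forecaster reasoned that such a neutral transfer with no catalyst would be costly in the gas phase. It expected the fluorines to make the hydrogen on C9 poorly hydridic and reluctant to leave. The forecaster reasoned that the ethoxymethyl group would make the carbonyl at C1 somewhat more electrophilic, but it judged this to compensate only in part. The forecaster concluded that the substituents would push the barrier up. On the overall energy, the forecaster argued that fluorines beside a carbonyl would destabilise an aldehyde relative to its alcohol. It expected the transfer to move the carbonyl toward the more electron-poor carbon, and it judged the step to be uphill.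

Unless something else is named, an energy here is an electronic energy at ωB97M-V/def2-TZVP on geometries from B3LYP-D3(BJ)/def2-SVP in the gas phase and a barrier is counted from the separated molecules. For this step the calculation finds a barrier of 33.4 kcal/mol above the separated molecules, in electronic energy at ωB97M-V/def2-TZVP//B3LYP-D3(BJ)/def2-SVP in the gas phase. As to the height of the saddle point, the blind forecast of 44.0 kcal/mol for the barrier in electronic energy above the separated molecules at ωB97M-V/def2-TZVP//B3LYP-D3(BJ)/def2-SVP in the gas phase came out 10.6 kcal/mol too high.

The other kinds of energy start from that bare value. Zero-point energy brings a barrier of 31.2 kcal/mol above the separated molecules, in electronic energy with zero-point energy at ωB97M-V/def2-TZVP//B3LYP-D3(BJ)/def2-SVP in the gas phase. Enthalpy stands at a barrier of 30.3 kcal/mol above the separated molecules, in enthalpy at ωB97M-V/def2-TZVP//B3LYP-D3(BJ)/def2-SVP in the gas phase.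

The free energy of activation is the difference in free energy between the saddle point and the separated molecules in their standard state, the quantity that enters the rate constant. The first such value is a barrier of 44.0 kcal/mol above the separated molecules, in free energy (harmonic, 1 atm) at ωB97M-V/def2-TZVP//B3LYP-D3(BJ)/def2-SVP in the gas phase. The treatment of the low modes brings a barrier of 44.9 kcal/mol above the separated molecules, in free energy (low modes after Grimme, 1 atm) at ωB97M-V/def2-TZVP//B3LYP-D3(BJ)/def2-SVP in the gas phase. The standard state enters next, with a barrier of 42.1 kcal/mol above the separated molecules, in free energy (harmonic, 1 M) at ωB97M-V/def2-TZVP//B3LYP-D3(BJ)/def2-SVP in the gas phase. Both changes at once leave a barrier of 43.0 kcal/mol above the separated molecules, in free energy (low modes after Grimme, 1 M) at ωB97M-V/def2-TZVP//B3LYP-D3(BJ)/def2-SVP in the gas phase.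

The geometries now stay fixed while the method changes: the barrier in electronic energy above the separated molecules in the gas phase, always with the saddle point and the minima on both sides as optimised at B3LYP-D3(BJ)/def2-SVP, comes to 22.2 kcal/mol at B3LYP-D3(BJ)/def2-SVP, 25.0 kcal/mol at B3LYP-D3(BJ)/6-31G(d), 29.2 kcal/mol at M06-2X/6-31G(d) and 33.4 kcal/mol at ωB97M-V/def2-TZVP. Taking the shifts in turn, set against B3LYP-D3(BJ)/def2-SVP, B3LYP-D3(BJ)/6-31G(d)//B3LYP-D3(BJ)/def2-SVP raises the barrier, counted from the separated molecules, by 2.8 kcal/mol; both barriers are in electronic energy in the gas phase. In the second comparison, set against B3LYP-D3(BJ)/def2-SVP, M06-2X/6-31G(d)//B3LYP-D3(BJ)/def2-SVP raises the barrier, counted from the separated molecules, by 7.0 kcal/mol; both barriers are in electronic energy in the gas phase.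

The step ends with a reaction energy that comes to 13.3 kcal/mol between the minima at the two ends of the path, in electronic energy at ωB97M-V/def2-TZVP//B3LYP-D3(BJ)/def2-SVP in the gas phase. The path also carries a reaction energy that comes to 13.7 kcal/mol between the minima at the two ends of the path, in electronic energy at B3LYP-D3(BJ)/def2-SVP in the gas phase. The two sides show a reaction energy that comes to 4.6 kcal/mol between the separate, relaxed molecules of the two sides, in electronic energy at ωB97M-V/def2-TZVP//B3LYP-D3(BJ)/def2-SVP in the gas phase. The blind forecast of 4.0 kcal/mol for the reaction energy in electronic energy between the separate, relaxed molecules of the two sides at ωB97M-V/def2-TZVP//B3LYP-D3(BJ)/def2-SVP in the gas phase came out 0.6 kcal/mol too low, which counts as a hit.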